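What is the barrier? I turn to the drawing. `c1cc(F)c(C(=O)NC(=O)Nc2ccc(cc2)/C=N/[O:3][C@H:8]2[CH2:2][C@H:6]([CH2:4][CH2:1][C@@H:9]2[CH:7](C)C)[CH3:5])c(c1)F` I look for the moving part first. It is the ring C6-C4-C1-C9-C8-C2. Methyl C5 hangs on C6. Isopropyl C7 hangs on C9. Oxygen O3 sits on C8 and carries the oxime arm. That arm runs out to a benzene ring, a urea and a fluorinated benzoyl group. I set the arm aside for now and keep my eye on the ring. What happens here is a cyclohexane ring moving out of its chair. I want numbers for this motion. Both geometries and energies were computed with OrbMol v2, which is a neural network potential. Before I read them, I set down the forecast.

The forecaster saw all the ring substituents equatorial, took the start as the best arrangement this ring could adopt, and began from the plain cyclohexane picture of a half-chair-like barrier and a twist-boat lying above the chair. The methyl C5 on C6 sat far from the other groups and was judged to ride along at little cost. The pair that mattered was taken to be the isopropyl C7 on C9 and the oxygen O3 on C8, neighbours and trans-diequatorial, in the mistaken belief that flattening around the C9-C8 bond squeezed them towards eclipsing and so added a little to the barrier; such flattening in fact turns them apart, each towards eclipsing a hydrogen. A path with the flat section elsewhere avoided most of that supposed squeeze, and the penalty was expected to stay small. In the twist-boat, one of the groups was likely forced towards an isoclinal position at a minor cost, though the isopropyl could rotate to relieve contacts and the oxygen was undemanding. The long oxime arm with its aryl urea pointed away and was thought to contribute almost nothing. The forecaster therefore settled on a barrier slightly above the parent ring and an endpoint slightly above it as well.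

I take the calculation point by point. The chair is the one in which C5 on C6 is equatorial, C7 on C9 is equatorial and O3 on C8 is equatorial. The two minima are a chair and a twist-boat. The ring's puckering amplitude goes from 0.58 Å in the chair to 0.59 Å at the top and to 0.78 Å in the twist-boat. The scale is gas-phase electronic energy, from the first minimum. I read a barrier of 10.0 kcal/mol. The path was traced from one initial conformer. I set this beside the forecast. For the barrier the forecast stood at 11.2 kcal/mol, 1.2 kcal/mol too high. I turn to the end of the step. The second minimum sits 5.5 kcal/mol above the first. The guess for end minus start, 6.5 kcal/mol, ended up 1.0 kcal/mol too high. I also note 4.5 kcal/mol for the reverse step. The potential imitates ωB97M-V with def2-TZVPD. I mark where my account ends. The step stops short of the opposite chair, which was not computed.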